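Notes to self on one pair of ring closures. Start from the drawings. The amino member is `[H]/[N:9]=[N:1]\[C:6](N)=[CH:5]\N` and the methyl member is `[H]/[N:9]=[N:1]\[C:6](N)=[CH:5]\C`. In both, a chain runs N9, N1, C6, C5, with an amino group on C6 and a hydrogen on N9. The new bond C5-N9 forms, so a ring of four atoms closes, giving `N[C:6]1=[N:1][NH:9][CH:5]1N` and `C[CH:5]1[NH:9][N:1]=[C:6]1N`. The one thing that differs is the group on C5. That group sits directly on an atom that gains a bond.

What would one say from the structures alone? The forecaster pictured a transition state with some charge separation, and it thought that C5 would become short of electrons while the bond to N9 takes shape. The forecaster reasoned that a lone pair on the amino nitrogen should steady such a deficiency at C5, whereas a methyl group would help only weakly. It also expected the ring product with two nitrogens on one saturated carbon to be steadied by lone-pair donation. Against this the forecaster weighed a cost: the amino group on C5 would give up its conjugation with the double bond on closure. The forecaster judged that this cost should be reduced, since the amino group on C6 would compete for the same double bond. Weighing both, the forecaster expected the amino member to close with the lower barrier by a moderate margin.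

A convention before any energy: unless something else is named, an energy here is an electronic energy at ωB97M-V/def2-TZVP on geometries from B3LYP-D3(BJ)/def2-SVP in the gas phase, and a barrier is counted from the minimum at the reactant end of the path. On the question of which member, the blind forecast that the amino member would have the lower barrier holds: the barrier in electronic energy above the minimum at the reactant end of the path at ωB97M-V/def2-TZVP//B3LYP-D3(BJ)/def2-SVP in the gas phase for the methyl member, 37.8 kcal/mol, is higher than that for the amino member, 28.9 kcal/mol. As for the size of the difference, the blind forecast of 3.0 kcal/mol for the gap by which the amino member would lie below the other, both barriers taken in electronic energy above the minimum at the reactant end of the path at ωB97M-V/def2-TZVP//B3LYP-D3(BJ)/def2-SVP in the gas phase, came out 5.9 kcal/mol too small. Stated directly, the barrier in electronic energy above the minimum at the reactant end of the path at ωB97M-V/def2-TZVP//B3LYP-D3(BJ)/def2-SVP in the gas phase of the amino member lies 8.9 kcal/mol below that of the methyl member.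

Now the two transition states, each a ring of four reacting atoms. For the words used below, by bond order is meant the Wiberg bond order in the IAO basis, by charge the IAO charge, at B3LYP-D3(BJ)/def2-SVP. Where each saddle point lies on its path: the transition state of the amino member is central, and the transition state of the methyl member is late. The varied group stands on C5, and there the computed result is that the charge on C5 at the transition state of the methyl member, -0.16 e, is more negative than that at the transition state of the amino member, -0.06 e. At the other end of the new bond, the charge on N9 at the transition state of the methyl member, -0.29 e, is more positive than that at the transition state of the amino member, -0.38 e. For the end points of the step, the reaction energy in electronic energy between the minima at the two ends of the path at ωB97M-V/def2-TZVP//B3LYP-D3(BJ)/def2-SVP in the gas phase for the amino member, -2.7 kcal/mol, is higher than that for the methyl member, -4.0 kcal/mol.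

Which charge at the transition state goes with the barrier in this pair?

In this pair the lower barrier in electronic energy above the minimum at the reactant end of the path at ωB97M-V/def2-TZVP//B3LYP-D3(BJ)/def2-SVP in the gas phase goes with the more negative charge on N9 at the transition state.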